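I start where the forecaster started. The forecaster pictured a cyclic fragmentation in which a methyl group would leave as methane. I write the reactant down as `C[C:9](C)([NH:8][NH2:4])[CH3:2]`. I read it atom by atom. C9 carries three methyl groups and N8. N8 is bonded to N4, and N4 carries H4. The products are `[H]/[N:4]=[NH+:8]\[C-:9](C)C` and `[CH4:2]`. So the bookkeeping is short. C9-C2 breaks. N4-H4 breaks. C2-H4 forms. The drawn product puts a formal negative charge on C9 and a formal positive charge on N8.

Now the forecaster's reasoning on the cost. The forecaster reasoned that a single bond between two saturated carbons is strong and would offer no help to the moving hydrogen. It thought that methyl should be a very poor leaving group. It reasoned that the hydrogen on nitrogen would not be acidic. The forecaster argued that the two methyl groups left on C9 would destabilise the developing negative charge. It thought that the positive charge on N8 would be only partly relieved through N4. The forecaster concluded that the barrier should be very high. The forecaster judged that the dipolar product should lie high above the reactant, so the transition state was expected to be late. The forecaster expected the carbon-carbon bond to be largely broken there. It expected the new bond to hydrogen to be advanced yet still stretched relative to methane.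

I go to the geometry. I take the breaking carbon-carbon bond as my starting point. The optimised reactant has C9-C2 at 1.54 Å at the reactant end of the path. At the saddle point I find C9-C2 at 2.49 Å at the transition state. The forecast of 2.15 Å for C9-C2 was 0.34 Å too short.

Next the new bond to hydrogen. The saddle point shows C2-H4 at 1.48 Å, and methane ends with C2-H4 at 1.10 Å at the product end of the path. On that distance, the blind forecast of 1.42 Å for C2-H4 at the transition state was 0.06 Å too short, which counts as a hit.

The hydrogen's old bond remains. It goes from N4-H4 at 1.03 Å at the reactant end of the path to N4-H4 at 1.25 Å at the transition state.

How far has each bond come? I need a convention here: the charges are IAO charges and the bond orders are of Wiberg's kind, in the IAO basis, at B3LYP-D3(BJ)/def2-SVP. C9-C2 has made 67% of its change in bond order at the transition state. C2-H4 has made 44% of its change in bond order, and N4-H4 has made 43% of its change in bond order. The three forming and breaking bonds have made 52% of their change in bond order on average. Where does that put the saddle point on the path? The blind forecast that the transition state would be late does not hold: the saddle point is central.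

Now the energy. A word on conventions: energies are given in electronic energy at M06-2X/def2-TZVP//B3LYP-D3(BJ)/def2-SVP in the gas phase, unless something else is named, and a barrier is counted from the minimum at the reactant end of the path. The end points are separated by a 29.7 kcal/mol reaction energy in electronic energy between the minima at the two ends of the path at M06-2X/def2-TZVP//B3LYP-D3(BJ)/def2-SVP in the gas phase. The climb itself comes out as a barrier of 73.3 kcal/mol in electronic energy above the minimum at the reactant end of the path at M06-2X/def2-TZVP//B3LYP-D3(BJ)/def2-SVP in the gas phase. As to the height, the blind forecast of 68.0 kcal/mol for the barrier in electronic energy above the minimum at the reactant end of the path at M06-2X/def2-TZVP//B3LYP-D3(BJ)/def2-SVP in the gas phase was 5.3 kcal/mol too low.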